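The ring of five reacting atoms at the saddle point of `CCC/[C:1](C)=[S+:4]/[O-:5].FC(F)(F)[C:8]#[CH:6]>>CCC[C@@:1]1(C)[S:4][O:5][CH:6]=[C:8]1C(F)(F)F` runs through C1, S4, O5, C6 and C8. Read the two molecules with me before we ask for any energy. C1 carries a methyl group, a propyl group and a double bond to S4, and S4 carries O5. In the other molecule, C8 bears the trifluoromethyl group, C6 bears its hydrogen, and a triple bond joins them. The step drawn here, read from left to right, is a 1,3-dipolar cycloaddition of a sulfine (a thiocarbonyl oxide) to an alkyne. Which bonds must change? Two bonds form, C1-C8 and O5-C6. C1-S4 drops to a single bond, and C8-C6 drops to a double bond.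

Where was this saddle point found? You have it, and the minima on both sides, as optimised at B3LYP-D3(BJ)/def2-SVP, and every other level in this case is a single point on those geometries. Two questions now stand open for you: how high is the barrier at each level, and what does each level give for the reaction as a whole?

One convention comes in here: unless something else is named, an energy here is an electronic energy at B3LYP-D3(BJ)/def2-SVP in the gas phase, and a barrier is counted from the separated molecules. Start at the geometry's own level. The calculation gives a barrier in electronic energy above the separated molecules at B3LYP-D3(BJ)/def2-SVP in the gas phase that comes to 9.0 kcal/mol. For the whole step you get a -68.8 kcal/mol reaction energy in electronic energy between the separate, relaxed molecules of the two sides at B3LYP-D3(BJ)/def2-SVP in the gas phase.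

Now keep the functional and change only the basis set. What does the first change give you? You find a barrier in electronic energy above the separated molecules at B3LYP-D3(BJ)/6-31G(d)//B3LYP-D3(BJ)/def2-SVP in the gas phase that comes to 8.7 kcal/mol. That single point also yields a -67.3 kcal/mol reaction energy in electronic energy between the separate, relaxed molecules of the two sides at B3LYP-D3(BJ)/6-31G(d)//B3LYP-D3(BJ)/def2-SVP in the gas phase. And the shift? Set against B3LYP-D3(BJ)/def2-SVP, B3LYP-D3(BJ)/6-31G(d)//B3LYP-D3(BJ)/def2-SVP moves the barrier, counted from the separated molecules, by 0.3 kcal/mol, which counts as about the same, both in electronic energy in the gas phase.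

Take one further basis set with that functional. What do you find this time? The saddle point now stands at a barrier in electronic energy above the separated molecules at B3LYP-D3(BJ)/def2-TZVP//B3LYP-D3(BJ)/def2-SVP in the gas phase that comes to 18.3 kcal/mol. The reaction as a whole comes with a -48.3 kcal/mol reaction energy in electronic energy between the separate, relaxed molecules of the two sides at B3LYP-D3(BJ)/def2-TZVP//B3LYP-D3(BJ)/def2-SVP in the gas phase. Set against B3LYP-D3(BJ)/def2-SVP, B3LYP-D3(BJ)/def2-TZVP//B3LYP-D3(BJ)/def2-SVP raises the barrier, counted from the separated molecules, by 9.4 kcal/mol, both in electronic energy in the gas phase.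

Next, change the functional, and take two basis sets with it. What does the first of the two give? Here the calculation has a barrier in electronic energy above the separated molecules at M06-2X/6-31G(d)//B3LYP-D3(BJ)/def2-SVP in the gas phase that comes to 11.6 kcal/mol. Beside it stands a -72.9 kcal/mol reaction energy in electronic energy between the separate, relaxed molecules of the two sides at M06-2X/6-31G(d)//B3LYP-D3(BJ)/def2-SVP in the gas phase. Set against B3LYP-D3(BJ)/def2-SVP, M06-2X/6-31G(d)//B3LYP-D3(BJ)/def2-SVP raises the barrier, counted from the separated molecules, by 2.6 kcal/mol, both in electronic energy in the gas phase.

And the second basis set? You are looking at a barrier in electronic energy above the separated molecules at M06-2X/6-311+G(d,p)//B3LYP-D3(BJ)/def2-SVP in the gas phase that comes to 14.0 kcal/mol. For the step as a whole there is a -66.0 kcal/mol reaction energy in electronic energy between the separate, relaxed molecules of the two sides at M06-2X/6-311+G(d,p)//B3LYP-D3(BJ)/def2-SVP in the gas phase. Set against B3LYP-D3(BJ)/def2-SVP, M06-2X/6-311+G(d,p)//B3LYP-D3(BJ)/def2-SVP raises the barrier, counted from the separated molecules, by 5.0 kcal/mol, both in electronic energy in the gas phase.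

One functional remains, with one basis set. What does that single point hold for you? It holds a barrier in electronic energy above the separated molecules at ωB97M-V/def2-TZVP//B3LYP-D3(BJ)/def2-SVP in the gas phase that comes to 19.5 kcal/mol. With it comes a -56.1 kcal/mol reaction energy in electronic energy between the separate, relaxed molecules of the two sides at ωB97M-V/def2-TZVP//B3LYP-D3(BJ)/def2-SVP in the gas phase. Set against B3LYP-D3(BJ)/def2-SVP, ωB97M-V/def2-TZVP//B3LYP-D3(BJ)/def2-SVP raises the barrier, counted from the separated molecules, by 10.5 kcal/mol, both in electronic energy in the gas phase.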